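`C[N+:8]([B-:5](F)(F)[CH2:6][C:4](c1c(F)c(F)c(F)c(F)c1F)=[CH2:3])=[CH2:1]`

On the board we need two changes: C3-C1 has to form and C6-B5 has to break. Let us write the step as drawn, with its labels: `C[N+:8]([B-:5](F)(F)[CH2:6][C:4](c1c(F)c(F)c(F)c(F)c1F)=[CH2:3])=[CH2:1]>>C[N:8]([B:5](F)F)[CH2:1][CH2:3][C:4](c1c(F)c(F)c(F)c(F)c1F)=[CH2:6]`. The step drawn here, read from left to right, is a transfer of the allyl group from boron to the imine carbon within the adduct of an allylborane with an imine, over a ring of six, giving an aminoborane.

We go through the left side atom by atom. N8 carries a methyl group, a double bond to C1 and a bond to B5, and it bears the formal plus charge. B5 carries two fluorines and C6, and it bears the formal minus charge. C6 is joined to C4, C4 carries the pentafluorophenyl ring, and C4 has its double bond to C3. If we trace round from C1 through N8, B5, C6 and C4 to C3, we count six atoms, and the two ends of that chain are the atoms of the new bond. On the right side B5 and N8 carry no formal charge, with N8 bonded to B5, to its methyl group and to C1, and C1 joined to C3. There C6 is a methylene end, double-bonded to C4, and the pentafluorophenyl ring stays on C4. The drawing asks for further changes as well: N8-C1 drops to a single bond, C3-C4 drops to a single bond, and C4-C6 rises to a double bond. In the calculation the reacting atoms form a ring of six at the transition state, a boat.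

Two conventions go on the board now. The setting, unless another is named: electronic energy, B3LYP-D3(BJ)/def2-SVP, the gas phase, with a barrier measured from the minimum at the reactant end of the path. The bond orders are of Wiberg's kind, in the IAO basis and the charges are IAO charges.

We start our walk along the path at C3 and C1, and at C6 and B5. At 1% of the stretch of the path in which the bonds change, the electronic energy at B3LYP-D3(BJ)/def2-SVP in the gas phase is 4.9 kcal/mol above the minimum at the reactant end of the path, with C3-C1 at 2.78 Å (bond order 0.05), C6-B5 at 1.67 Å (0.82).

Where does the transition state lie? The transition state is reached at 48% of the stretch of the path in which the bonds change. How high is the barrier? The climb in the calculation comes out as a barrier of 14.4 kcal/mol at B3LYP-D3(BJ)/def2-SVP in the gas phase, in electronic energy, above the minimum at the reactant end of the path. Beside it stands a barrier of 19.2 kcal/mol at ωB97M-V/def2-TZVP//B3LYP-D3(BJ)/def2-SVP in the gas phase, in electronic energy, above the minimum at the reactant end of the path.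

Does the transition state count as early or late? Early or late is judged here by the bond orders: on average the two forming and breaking bonds have come 42% of their way at the transition state (early under 40%, late over 60%), which makes it central; the place on the way, in per cent of the stretch, is a second measure. Do C3-C1 and C6-B5 change together, or one after the other? Along the path C3-C1 and C6-B5 change together. The path runs in one stage.

Then we look at C3 and C1 again, and at C6 and B5. At 48% of the stretch of the path in which the bonds change, the electronic energy at B3LYP-D3(BJ)/def2-SVP in the gas phase is 14.4 kcal/mol above the minimum at the reactant end of the path, with C3-C1 at 2.10 Å (bond order 0.45), C6-B5 at 1.90 Å (0.53).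

The path goes on beyond the point at 48% of that stretch: the energy there is still 34.0 kcal/mol above the minimum at the product end of the path. The calculation gives a reaction energy of -19.6 kcal/mol at B3LYP-D3(BJ)/def2-SVP in the gas phase, in electronic energy, between the minima at the two ends of the path.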